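The forecaster could see the two structures, the bonds that change, the level and the medium. It could see none of the calculation's numbers. The step stands on the page as `COC(=O)[C:8]#[N+:3][N-:9]C.C1CC1[C:2]#[CH:1]>>COC(=O)[c:8]1[n:3][n:9](C)[c:2](C2CC2)[cH:1]1`.

The step drawn here, read from left to right, is a 1,3-dipolar cycloaddition of a nitrile imine to an alkyne.

Partner A is `C[N-:9][N+:3]#[C:8]C(=O)OC`, which bears N3, C8 and N9, and partner B is `[CH:1]#[C:2]C1CC1`, which bears C1 and C2. In the drawing the ester group sits on C8 and the methyl group on N9, with N3 between these two atoms. The cyclopropyl group sits on C2, and C1 carries a hydrogen. Two bonds form, C8-C1 and N9-C2, and they close a ring of five atoms.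

Which ends should meet? The forecaster reasoned that the ester group would withdraw electron density and make C8 the electrophilic end of the dipole. It reasoned that the methyl group and a diffuse charge would hold N9 back. It expected the cyclopropyl group to push electron density toward C1 and make that carbon the nucleophilic end. The forecaster concluded that C8 and C1 would be the matched pair. It expected the C8-C1 distance to be the shorter of the two at the transition state, and it expected the N9-C2 distance to stay long.

Where on the path should the saddle point lie, and how high? The forecaster reasoned that a reactive dipole and a stabilised product would make the step strongly exothermic. It concluded that the transition state should be early, with the alkyne only slightly bent. The forecaster assumed that the weakly bound complex would already have paid the entropic penalty of association, and it put its figure for the barrier on that footing.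

How high is the barrier in the calculation? Here is the convention for what comes: unless something else is named, barriers are counted from the complex of the two partners and given in free energy (low modes after Grimme, 1 M), in the gas phase, at ωB97M-V/def2-TZVP//B3LYP-D3(BJ)/def2-SVP. With the saddle point and the minima on both sides kept as optimised at B3LYP-D3(BJ)/def2-SVP, the barrier in free energy (low modes after Grimme, 1 M) above the complex of the two partners in the gas phase comes to 9.8 kcal/mol at B3LYP-D3(BJ)/def2-SVP, 8.6 kcal/mol at B3LYP-D3(BJ)/6-31G(d), 13.0 kcal/mol at M06-2X/6-311+G(d,p), 13.1 kcal/mol at ωB97X-D/6-311+G(d,p) and 12.8 kcal/mol at ωB97M-V/def2-TZVP. The blind forecast of 17.0 kcal/mol for the barrier in free energy (low modes after Grimme, 1 M) above the complex of the two partners at ωB97M-V/def2-TZVP//B3LYP-D3(BJ)/def2-SVP in the gas phase lies 4.2 kcal/mol over the calculated value.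

What does it cost to bend the two partners into the shape of the saddle point? The electronic distortion energy of partner B at B3LYP-D3(BJ)/def2-SVP in the gas phase, 3.2 kcal/mol, is smaller than that of partner A, 10.6 kcal/mol. Their contact there is worth an electronic interaction energy of -10.4 kcal/mol between the two distorted partners at the transition state at B3LYP-D3(BJ)/def2-SVP in the gas phase.

What does the step come to from end to end? The calculation has a -104.3 kcal/mol reaction energy between the minima at the two ends of the path, in free energy (low modes after Grimme, 1 M) at ωB97M-V/def2-TZVP//B3LYP-D3(BJ)/def2-SVP in the gas phase.

How long are the two new bonds at the saddle point? The optimised structure has C8-C1 measuring 2.26 Å at the transition state. The forecast of 2.20 Å for C8-C1 is 0.06 Å shorter than the calculated value and counts as a hit. The path carries on to C8-C1 measuring 1.42 Å at the product end of the path.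

The second new bond comes next, with N9-C2 measuring 2.66 Å at the transition state. The forecast of 2.55 Å for N9-C2 is 0.11 Å shorter than the calculated value and counts as a hit. Its path ends with N9-C2 measuring 1.37 Å at the product end of the path.

One definition is needed for the last question: by bond order is meant the Wiberg bond order in the IAO basis, by charge the IAO charge, at B3LYP-D3(BJ)/def2-SVP.

How far has the electronic structure moved at the saddle point? The bonds that the partners bring with them show an N3-N9 bond order of 1.55 at the transition state, a C8-N3 bond order of 1.96 and a C1-C2 bond order of 2.63. The new bonds show a C8-C1 bond order of 0.23 and an N9-C2 bond order of 0.11. C8-C1 stands at 17% of its change in bond order, and N9-C2 stands at 9% of its change in bond order. The two forming bonds have made 13% of their change in bond order on average. The blind forecast that the transition state would be early holds: the saddle point is early.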